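Student: How high is the barrier of this step, and what does it come to at each level of theory?

Tutor: Let us begin with the drawn molecules. The ring compound `C[C:3]1([NH2:1])N[CH:5]1O` is a ring of three atoms: C3, an unlabelled nitrogen, and C5. C3 carries a methyl group and the amino nitrogen N1, to which H1 is attached. C5 carries a hydroxyl group. The partner `[NH:4]=[CH2:7]` is a small imine in which N4 is joined to the methylene carbon C7 by a double bond. Now look at the product, `[H]/[N:1]=[C:3](\C)N[CH:5](O)[NH:4][CH3:7]`. The bond C5-C3 breaks, so the small ring opens. The bond C5-N4 forms and ties the imine nitrogen to the carbon bearing the hydroxyl group. The bond N1-H1 breaks and C7-H1 forms, which turns the methylene end into a methyl group. C3-N1 rises to a double bond, and C7-N4 drops to a single bond. At the saddle point the reacting atoms form a ring of six atoms: N1, H1, C7, N4, C5 and C3.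

Two bonds break and two bonds form in the same step. What does the climb to that saddle point cost? Before any energy, one convention: what follows is electronic energy at B3LYP-D3(BJ)/def2-SVP in the gas phase wherever nothing else is named, with each barrier counted from the separated molecules. At the geometry's own level, the calculation finds a barrier in electronic energy above the separated molecules at B3LYP-D3(BJ)/def2-SVP in the gas phase that comes to 52.9 kcal/mol.

What do the other levels give on the same optimised structures? Take the closest name next, where single points yield a barrier in electronic energy above the separated molecules at B3LYP/def2-SVP//B3LYP-D3(BJ)/def2-SVP in the gas phase that comes to 58.8 kcal/mol. Set against the starting value, in electronic energy in the gas phase, the change from B3LYP-D3(BJ)/def2-SVP to B3LYP/def2-SVP//B3LYP-D3(BJ)/def2-SVP raises the barrier, counted from the separated molecules, by 6.0 kcal/mol. Next comes a barrier in electronic energy above the separated molecules at M06-2X/def2-TZVP//B3LYP-D3(BJ)/def2-SVP in the gas phase that comes to 64.4 kcal/mol. Here, in electronic energy in the gas phase, the change from B3LYP-D3(BJ)/def2-SVP to M06-2X/def2-TZVP//B3LYP-D3(BJ)/def2-SVP raises the barrier, counted from the separated molecules, by 11.5 kcal/mol. The remaining level has a barrier in electronic energy above the separated molecules at ωB97M-V/def2-TZVP//B3LYP-D3(BJ)/def2-SVP in the gas phase that comes to 65.3 kcal/mol. For this one, in electronic energy in the gas phase, the change from B3LYP-D3(BJ)/def2-SVP to ωB97M-V/def2-TZVP//B3LYP-D3(BJ)/def2-SVP raises the barrier, counted from the separated molecules, by 12.4 kcal/mol.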